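Which bonds have to be broken and made in the step `C[C:8]1=[C:2](c2cccc(C#N)c2)[N:3](C)[C:6](=[O:9])[C:5]1=O>>C[C:8](/[C:2](c1cccc(C#N)c1)=[N:3]/C)=[C:5]=O.[C-:6]#[O+:9]`, and how high is its barrier? As drawn, from left to right, this step is a loss of carbon monoxide from a pyrrole-2,3-dione to an imidoylketene.

Two bonds have to be broken, N3-C6 and C6-C5, and no bond is made between atoms that were unbonded. The other four bonds of the step, N3-C2, C6-O9, C5-C8 and C8-C2, change in order.

The reactant `C[C:8]1=[C:2](c2cccc(C#N)c2)[N:3](C)[C:6](=[O:9])[C:5]1=O` is a five-membered ring of N3, C2, C8, C5 and C6. C5 and C6 are neighbouring carbonyl carbons: C6 bears O9 and is bonded to N3, while C5 bears an unlabelled oxygen and is bonded to C8. The ring's carbon-carbon double bond joins C8 and C2. C8 carries a methyl group, N3 carries a second methyl group, and C2 carries a phenyl ring with a cyano group in the meta position. These three substituents stand outside the bonds that change, and no hydrogen atom moves.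

One molecule on the left gives two on the right. Breaking N3-C6 and C6-C5 takes C6 and O9 out of the ring as carbon monoxide, `[C-:6]#[O+:9]`. In it, C6-O9 rises to a triple bond, with a formal negative charge on C6 and a formal positive charge on O9.

The open chain that remains is `C/[N:3]=[C:2](/[C:8](C)=[C:5]=O)c1cccc(C#N)c1`. N3-C2 rises to a double bond, and N3 now has C2 and its methyl group as its two neighbours. C5-C8 rises to a double bond, which gives C5 two double bonds, one to its oxygen and one to C8, as the central carbon of the ketene. C8-C2 drops to a single bond.

Counted from the reactant at its lowest located minimum; in this class one molecule passes through the saddle point; all at B3LYP-D3(BJ)/def2-SVP in the gas phase, the geometries and harmonic frequencies too. Vibrations keep half a quantum each even at absolute zero: the zero-point energy; its change on the way to the saddle point goes into the barrier. 49.9 kcal/mol in electronic energy, 46.4 kcal/mol with zero-point energy: a correction of -3.5 kcal/mol. 176 reactions counted for the class: a median correction of -3.5 kcal/mol, four in five between -3.7 kcal/mol and -3.2 kcal/mol. A margin of 0.3 kcal/mol around the electronic barrier less 3.5 kcal/mol took in at least four in five of these reactions: keep it for a further reaction. 49.9 kcal/mol less 3.5 kcal/mol leaves 46.4 kcal/mol; computed: 46.4 kcal/mol; the gap, 0.0 kcal/mol, lies inside the margin.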